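`N#CC[N:1]=[N+:8]=[N-:4].N#C[C:7]#[CH:2]`

The bonds to make and break sit at N1, N4, C7 and C2 of this drawing: `N#CC[N:1]=[N+:8]=[N-:4].N#C[C:7]#[CH:2]>>N#CC[n:1]1[n:8][n:4][cH:2][c:7]1C#N`. As drawn, from left to right, this step is a 1,3-dipolar cycloaddition of an azide to an alkyne. Two bonds have to be made, N1-C7 and N4-C2, and none of the drawn bonds has to be broken. The azide `N#CC[N:1]=[N+:8]=[N-:4]` is a chain of three nitrogens, N1, N8 and N4, with the formal plus charge on N8 and the formal minus charge on N4. N1 carries the cyanomethyl group, a methylene with a cyano group on it. The alkyne `N#C[C:7]#[CH:2]` has its triple bond between C7 and C2; C7 carries a cyano group and C2 carries one hydrogen. N1-C7 forms between the nitrogen with the cyanomethyl group and the carbon with the cyano group. N4-C2 closes between the negatively charged end nitrogen and the carbon with the hydrogen. N8-N4, drawn double in the azide, and C7-C2, drawn triple in the alkyne, are ring bonds in the product. What is new in `N#CC[n:1]1[n:8][n:4][cH:2][c:7]1C#N` is a five-membered ring of N1, N8, N4, C2 and C7. One level throughout, B3LYP-D3(BJ)/def2-SVP, gas phase, geometries and harmonic frequencies included; in this class two molecules meet at the saddle point; each barrier is taken from the separated molecules. The energy that vibrations keep at absolute zero, the zero-point energy, differs between starting point and saddle point: that difference is added to the electronic barrier. For this step the calculation gives 11.8 kcal/mol in electronic energy and 12.4 kcal/mol with zero-point energy: its correction is +0.6 kcal/mol. The class is counted over 177 steps: their median correction is +0.7 kcal/mol, and four in five of them fall between +0.5 kcal/mol and +0.9 kcal/mol; the step told here lies inside that range. For a further step of the class: its electronic barrier plus 0.7 kcal/mol, margin 0.2 kcal/mol: enough in at least four of five counted steps. Here: 11.8 kcal/mol plus 0.7 kcal/mol makes 12.5 kcal/mol, against 12.4 kcal/mol computed: 0.1 kcal/mol apart, inside the margin.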